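In the reactant, `CCc1cc(C)[n:8][c:2]([N:6]=[N+:4]=[N-:1])c1`, the ring nitrogen N8 has two carbon neighbours. One of them is C2, which carries the azide chain N6, N4, N1; the other carries a methyl group. An ethyl group stands on the ring carbon three atoms round from N8. In the chain, N4 bears a formal positive charge and N1 a formal negative one, and N1 is the open end. N8 itself carries no substituent.

The step as drawn is `CCc1cc(C)[n:8][c:2]([N:6]=[N+:4]=[N-:1])c1>>CCc1cc(C)[n:8]2[c:2](c1)[n:6][n:4][n:1]2`. As drawn, from left to right, this step is an azide-tetrazole ring closure. Reactant and product hold the same atoms, and the ethyl and methyl groups are untouched in the drawing. One bond forms, N8-N1. The atoms N8, C2, N6, N4 and N1 lie in a run along the reactant, so that bond closes a ring. The drawn product holds a five-membered ring fused to the six-membered ring, and it carries no formal charges. In that drawing, C2-N6 gains double-bond character. What is open is how N8-N1 stands along the path, where the transition state lies and how high it stands.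

Energies come next, and with them a convention: unless something else is named, barriers are counted from the minimum at the reactant end of the path and given in electronic energy, in the gas phase, at B3LYP-D3(BJ)/def2-SVP. For the bond N8-N1, the bond orders are of Wiberg's kind, in the IAO basis.

How far apart do N8 and N1 stand on the climb, and what bond order joins them there? 25% of the way along the stretch of the path in which the bonds change, the electronic energy at B3LYP-D3(BJ)/def2-SVP in the gas phase lies 17.9 kcal/mol above the minimum at the reactant end of the path; N8-N1 measures 2.22 Å (bond order 0.23).

Where does the transition state lie? The transition state comes at 46% of the stretch of the path in which the bonds change.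

How high does it stand? The calculation gives a barrier of 19.5 kcal/mol above the minimum at the reactant end of the path, in electronic energy at B3LYP-D3(BJ)/def2-SVP in the gas phase. Beside it stands a barrier of 19.3 kcal/mol above the minimum at the reactant end of the path, in electronic energy at ωB97M-V/def2-TZVP//B3LYP-D3(BJ)/def2-SVP in the gas phase.

Does the bond change at that point count as early or late? Judged by how far the bond change has come at the transition state, 35% (under 40% early, over 60% late), the transition state is early; the per cent of the stretch says where it lies on the way, which is another measure. The path has a single stage.

Beyond the transition state, what do N8 and N1 show? 97% of the way along the stretch of the path in which the bonds change, the electronic energy at B3LYP-D3(BJ)/def2-SVP in the gas phase lies 4.4 kcal/mol above the minimum at the reactant end of the path; N8-N1 measures 1.45 Å (bond order 1.08).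

The point at 97% of that stretch is not the path's end: its energy stands 5.3 kcal/mol above the minimum at the product end of the path. The step has a -0.9 kcal/mol reaction energy between the minima at the two ends of the path, in electronic energy at B3LYP-D3(BJ)/def2-SVP in the gas phase.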